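`COC(=O)[C@H:10]1[CH2:7][C@@H:1]2[CH:4]=[CH:2][C@H:6]1[CH:9]=[CH:8]2`

C1-C7 and C6-C10 are the bonds to look at in `COC(=O)[C@H:10]1[CH2:7][C@@H:1]2[CH:4]=[CH:2][C@H:6]1[CH:9]=[CH:8]2>>COC(=O)[CH:10]=[CH2:7].[cH:1]1[cH:4][cH:2][cH:6][cH:9][cH:8]1`.

The step drawn here, read from left to right, is a retro-Diels-Alder loss of an alkene from a bicyclooctadiene to an arene.

The reactant `COC(=O)[C@H:10]1[CH2:7][C@H:1]2[CH:8]=[CH:9][C@@H:6]1[CH:2]=[CH:4]2` is a bicycle with C1 and C6 as bridgeheads, each bearing one hydrogen. Three bridges of two carbons join them: C4-C2 and C9-C8, each drawn as a double bond, and the saturated bridge C7-C10. C7 is a methylene carbon bonded to C1, and C10 is bonded to C6 and carries one hydrogen and the methyl ester group, the one substituent on the bicycle. C1-C7 and C6-C10 both break. C10-C7 rises to a double bond, and those two carbons leave as methyl acrylate `[CH2:7]=[CH:10]C(=O)OC`, with the ester group on C10 and C7 as its methylene end. C1, C4, C2, C6, C9 and C8 make up the ring of benzene `[cH:1]1[cH:4][cH:2][cH:6][cH:9][cH:8]1`, drawn with its six bonds alike. In the reactant, C1-C4, C1-C8, C2-C6 and C6-C9 are drawn as single bonds.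

As its zero a barrier has the reactant at its lowest located minimum; no structure was relaxed in a solvent model: each such model acts on the gas-phase geometries as they are; one level serves throughout, B3LYP-D3(BJ)/def2-SVP, and the energies are electronic.

For this step a barrier of 22.6 kcal/mol in the gas phase stands beside one of 21.7 kcal/mol in a conductor-like polarizable continuum model of acetonitrile: a change of -0.9 kcal/mol.

Among the steps counted for the class, 158 in all, the shift of the barrier has -0.7 kcal/mol as its median and -1.2 kcal/mol to -0.1 kcal/mol as the span of eight in ten; this step belongs to those counted and lies within that span.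

Should a further step of the class come up, to get the barrier in the conductor-like model of acetonitrile, take 0.7 kcal/mol off the one in the gas phase; the margin that goes with the estimate is 0.6 kcal/mol (so far does the span reach from its median); the margin is as wide as the shift scatters in the class and says nothing of a model's accuracy; at 0.6 kcal/mol the margin is over half of the median's 0.7 kcal/mol: the rule says which way the barrier shifts rather than how far.

For the step at hand, 22.6 kcal/mol less 0.7 kcal/mol gives 21.9 kcal/mol; the calculation in the conductor-like model of acetonitrile gives 21.7 kcal/mol, a distance of 0.2 kcal/mol, inside the margin; had nothing been taken off, 0.9 kcal/mol would lie between the two. This step's gas-phase barrier is better taken from ωB97M-V/def2-TZVP, which on the same geometries gives 30.0 kcal/mol.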